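Two bonds have to be made in `CC(C)(C)[N+:2](=[CH2:5])[O-:1].FC(F)(F)[CH:4]=[CH2:3]>>CC(C)(C)[N:2]1[CH2:5][C@@H:4](C(F)(F)F)[CH2:3][O:1]1`: C5-C4 and O1-C3. Neither stands in the reactants, and each joins an end of one molecule to an end of the other. C5-N2 drops to a single bond, and C4-C3 drops to a single bond. The trifluoromethyl group stands on C4. The step drawn here, read from left to right, is a 1,3-dipolar cycloaddition of a nitrone to an alkene.

What has to be known before any barrier can be quoted? The geometries, to begin with. The saddle point and the minima on both sides were optimised at B3LYP-D3(BJ)/def2-SVP, and at that saddle point the reacting atoms form a ring of five atoms, in an exo transition state. Every other level in this account is a single point on those geometries. Two questions stay open. How high is the barrier at each level? And how far does each number lie from the one at the geometry's own level?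

An energy means nothing until its terms are stated. Unless something else is named, barriers are counted from the separated molecules and given in electronic energy, in the gas phase, at B3LYP-D3(BJ)/def2-SVP. On those terms, the calculation gives a barrier of 3.9 kcal/mol in electronic energy above the separated molecules at B3LYP-D3(BJ)/def2-SVP in the gas phase. What do the single points say of this saddle point? The first of them yields a barrier of 2.4 kcal/mol in electronic energy above the separated molecules at PBE0-D3(BJ)/def2-SVP//B3LYP-D3(BJ)/def2-SVP in the gas phase. The same name on the other basis set yields a barrier of 7.1 kcal/mol in electronic energy above the separated molecules at PBE0-D3(BJ)/def2-TZVP//B3LYP-D3(BJ)/def2-SVP in the gas phase. Three further names remain, all on that basis set. The first of these brings a barrier of 9.5 kcal/mol in electronic energy above the separated molecules at M06-2X/def2-TZVP//B3LYP-D3(BJ)/def2-SVP in the gas phase. The second brings a barrier of 11.0 kcal/mol in electronic energy above the separated molecules at ωB97X-D/def2-TZVP//B3LYP-D3(BJ)/def2-SVP in the gas phase. The third brings a barrier of 9.0 kcal/mol in electronic energy above the separated molecules at ωB97M-V/def2-TZVP//B3LYP-D3(BJ)/def2-SVP in the gas phase.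

Now the reaction energies, since a barrier leaves the far end of the step unstated. The geometry's own level assigns the step a reaction energy of -32.9 kcal/mol in electronic energy between the separate, relaxed molecules of the two sides at B3LYP-D3(BJ)/def2-SVP in the gas phase. The single points, in the same order, start with a reaction energy of -40.4 kcal/mol in electronic energy between the separate, relaxed molecules of the two sides at PBE0-D3(BJ)/def2-SVP//B3LYP-D3(BJ)/def2-SVP in the gas phase. Next stands a reaction energy of -35.0 kcal/mol in electronic energy between the separate, relaxed molecules of the two sides at PBE0-D3(BJ)/def2-TZVP//B3LYP-D3(BJ)/def2-SVP in the gas phase. Then comes a reaction energy of -35.2 kcal/mol in electronic energy between the separate, relaxed molecules of the two sides at M06-2X/def2-TZVP//B3LYP-D3(BJ)/def2-SVP in the gas phase. After it stands a reaction energy of -33.4 kcal/mol in electronic energy between the separate, relaxed molecules of the two sides at ωB97X-D/def2-TZVP//B3LYP-D3(BJ)/def2-SVP in the gas phase. The series closes with a reaction energy of -36.3 kcal/mol in electronic energy between the separate, relaxed molecules of the two sides at ωB97M-V/def2-TZVP//B3LYP-D3(BJ)/def2-SVP in the gas phase.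

That leaves the second question, how far each barrier lies from the geometry's own level. Taking the levels in the same order, in electronic energy in the gas phase, the change from B3LYP-D3(BJ)/def2-SVP to PBE0-D3(BJ)/def2-SVP//B3LYP-D3(BJ)/def2-SVP lowers the barrier, counted from the separated molecules, by 1.5 kcal/mol. For the next level, in electronic energy in the gas phase, the change from B3LYP-D3(BJ)/def2-SVP to PBE0-D3(BJ)/def2-TZVP//B3LYP-D3(BJ)/def2-SVP raises the barrier, counted from the separated molecules, by 3.2 kcal/mol. Then, in electronic energy in the gas phase, the change from B3LYP-D3(BJ)/def2-SVP to M06-2X/def2-TZVP//B3LYP-D3(BJ)/def2-SVP raises the barrier, counted from the separated molecules, by 5.6 kcal/mol. Next, in electronic energy in the gas phase, the change from B3LYP-D3(BJ)/def2-SVP to ωB97X-D/def2-TZVP//B3LYP-D3(BJ)/def2-SVP raises the barrier, counted from the separated molecules, by 7.1 kcal/mol. Finally, in electronic energy in the gas phase, the change from B3LYP-D3(BJ)/def2-SVP to ωB97M-V/def2-TZVP//B3LYP-D3(BJ)/def2-SVP raises the barrier, counted from the separated molecules, by 5.1 kcal/mol.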